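The problem as it is set. Take the step `[CH+]=C=[C-:2][NH:6][CH2:8]C>>C#C[C@@H:2]1[NH:6][C@@H:8]1C`. For the convention: energies are given in electronic energy with zero-point energy at ωB97X-D3/def2-TZVP in the gas phase, unless something else is named, and a barrier is counted from the reactant as the data set optimised it. The saddle point and the energies at ωB97X-D3/def2-TZVP come from the data set of Grambow, Pattanaik and Green, which checked that the motion of the imaginary mode fits the bonds that change and reports no path followed down from the saddle point; ours, on the data set's geometries, are the bond orders, the charges and any energy named at B3LYP-D3(BJ)/def2-SVP. The data set lists this step in the opposite direction: the side told here as the reactant is the one that it lists as the product, and the barrier told here is counted from the data set's own energies of the saddle point and of that side. How high is the barrier, and what is the reaction energy?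

I read the structures. The reactant `[CH+]=C=[C-:2][NH:6][CH2:8]C` is an open chain. C2 carries a formal negative charge and sits next to a cumulated carbon, whose other neighbour is a terminal carbon with a formal positive charge. C2 is bonded to N6. N6 carries one hydrogen and is bonded to C8. C8 bears a methyl group and H8. The product `C#C[C@@H:2]1[NH:6][C@@H:8]1C` has a ring of three atoms: C2, N6 and C8. C2 now bears the former H8 and an ethynyl group. C8 keeps its methyl group.

I commit to the bonds. C8-H8 breaks. C2-H8 forms. C8-C2 forms. Both carbons sit on N6. The new bond closes the ring. The reacting atoms C2, H8 and C8 make a triangle of their own at the saddle point.

What kind of step is this? The forecaster pictured C2 as a carbene centre that inserts into the bond from C8 to H8. It reasoned that H8 would go toward C2 like a hydride while C8 would take on positive character. It thought that the methyl group and the nitrogen lone pair would support that charge. It argued that closing a small ring and giving up the nitrogen's support of C2 would cost something, and it expected the climb to be small all the same. It expected the bond from C8 to H8 to be stretched clearly at the saddle point, and it expected the two carbons to stand wide apart there.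

Now the geometry. I need the three distances of the triangle. The calculation gives lengths of 1.21 Å for C8-H8 and 1.42 Å for C2-H8 and 1.85 Å for C8-C2 at the transition state. For reference, I set beside them C8-H8 at 1.09 Å in the reactant as the data set optimised it. On the other side stand C2-H8 at 1.08 Å in the product as the data set optimised it and C8-C2 at 1.49 Å. On the breaking bond: the blind forecast of 1.30 Å for C8-H8 at the transition state was 0.09 Å too long, which counts as a hit. On the ring-closing bond: the forecast of 2.15 Å for C8-C2 was 0.30 Å too long. On where the hydrogen sits between its two carbons: C8-H8 at the transition state, 1.21 Å, is shorter than C2-H8, 1.42 Å.

How far has each bond changed? A word on the measure: the charges are IAO charges and the bond orders are of Wiberg's kind, in the IAO basis, at B3LYP-D3(BJ)/def2-SVP on the data set's geometries. The saddle point shows a bond order of 0.57 for C8-H8 at the transition state, a bond order of 0.32 for C2-H8 and a bond order of 0.41 for C8-C2. As shares: C8-H8 stands at 39% of its change in bond order, and C2-H8 stands at 35% of its change in bond order. For the ring bond, C8-C2 stands at 42% of its change in bond order. On the two bonds to hydrogen: C8-H8 and C2-H8 are about equally far along at the transition state. Over all three, the three forming and breaking bonds have made 39% of their change in bond order on average at the transition state. I take the placement from the calculation: the transition state is early. The bond to nitrogen is drawn single on both sides, and the calculation gives a bond order of 1.02 for N6-C2 at the transition state.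

Does C8 turn positive? I check the charges. In the reactant the calculation gives C8 with a charge of -0.13 e in the reactant as the data set optimised it and H8 with a charge of 0.16 e. At the saddle point it gives C8 with a charge of -0.04 e at the transition state and H8 with a charge of 0.22 e. H8 grows more positive, so by these charges the guess that it would move like a hydride does not hold. For the receiving carbon I note C2 with a charge of -0.16 e in the reactant as the data set optimised it, and next to it C2 with a charge of -0.11 e at the transition state.

Is this a true saddle point? The vibrational analysis gives a single imaginary frequency of 686i cm-1.

Now the energies. For the climb, the calculation gives a barrier in electronic energy with zero-point energy at ωB97X-D3/def2-TZVP in the gas phase (above the reactant as the data set optimised it) that comes to 53.9 kcal/mol. On the barrier: the blind forecast of 9.0 kcal/mol for the barrier in electronic energy with zero-point energy at ωB97X-D3/def2-TZVP in the gas phase (above the reactant as the data set optimised it) was 44.9 kcal/mol too low. For the balance of the two sides, the calculation gives a -18.4 kcal/mol reaction energy in electronic energy with zero-point energy at ωB97X-D3/def2-TZVP in the gas phase (between the two sides as the data set optimised them). The way back, ring opening, meets a 72.3 kcal/mol reverse barrier in electronic energy with zero-point energy at ωB97X-D3/def2-TZVP in the gas phase (above the product as the data set optimised it).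

Answer: a barrier of 53.9 kcal/mol in electronic energy with zero-point energy at ωB97X-D3/def2-TZVP in the gas phase (above the reactant as the data set optimised it); a reaction energy of -18.4 kcal/mol in electronic energy with zero-point energy at ωB97X-D3/def2-TZVP in the gas phase (between the two sides as the data set optimised them).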